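`Cl[C:2]1=[CH:9]C[CH:3]=[CH:5]1.C[CH:8]=[O:7]>>C[C@H:8]1[C@@H:3]2C[C@@H:9]([C:2](Cl)=[CH:5]2)[O:7]1`

`Cl[C:2]1=[CH:9]C[CH:3]=[CH:5]1.FC(F)(F)[CH:8]=[O:7]>>FC(F)(F)[C@H:8]1[C@@H:3]2C[C@@H:9]([C:2](Cl)=[CH:5]2)[O:7]1`

Taken from left to right as drawn, the one reaction is a hetero-Diels-Alder reaction of a diene with a heterodienophile and so is the other.

The single change between the two reactions is the group on C8: a methyl group in the methyl member, a trifluoromethyl group in the trifluoromethyl member. The left-hand side of each reaction holds two separate molecules. One of them is common to both members: a five-membered carbon ring with chlorine on C2 and with double bonds at C2-C9 and C3-C5. The other is an aldehyde, with its carbon-oxygen double bond at C8-O7. The right-hand side of each reaction holds a single bridged molecule. The bond changes are common to both members. Two bonds are new on the right-hand side: C3-C8 and C9-O7. They close a six-membered ring of C3, C5, C2, C9, O7 and C8. C3-C5 drops to a single bond, and so do C2-C9 and C8-O7, while C5-C2 rises to a double bond. The changed group is attached directly to C8, one of the atoms whose bonds change. On the left-hand side C8 is the aldehyde carbon; on the right-hand side it is a ring carbon bonded to C3 and O7.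

The same structures, those optimised in the gas phase, are used in both media; lower means further towards the negative; at 1.0 kcal/mol or less apart, two reaction energies are too close to call; the reaction energies compared are electronic ones, from the single level B3LYP-D3(BJ)/def2-SVP; a reaction energy is, for both members, the difference between the separate, relaxed molecules of the two sides, left-hand side subtracted from right-hand side.

In the gas phase the methyl member shows a reaction energy of -9.3 kcal/mol, the trifluoromethyl member one of -18.5 kcal/mol; the trifluoromethyl member's reaction energy is the lower of the two, by 9.2 kcal/mol.

The methyl member has a reaction energy of -7.8 kcal/mol in a conductor-like polarizable continuum model of toluene, the trifluoromethyl member one of -18.0 kcal/mol; the two differ by 10.2 kcal/mol, with the trifluoromethyl member the lower.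

The difference, the trifluoromethyl member's reaction energy less the methyl member's, is what a formal exchange would cost or give: the trifluoromethyl member's reaction forwards together with the methyl member's backwards.

Putting the conductor-like model of toluene in place of the gas phase shifts the methyl member's reaction energy by +1.5 kcal/mol and the trifluoromethyl member's by +0.5 kcal/mol; the difference between the two changes by 1.0 kcal/mol, from -9.2 kcal/mol to -10.2 kcal/mol.

Within the class (479 counted pairs from 470 reactions), the median shift of a reaction energy is 1.1 kcal/mol in size, the median change of a difference 0.3 kcal/mol; eight in ten differences change by 0.7 kcal/mol or less; 337 pairs can be ranked in the gas phase, and in the conductor-like model of toluene the ranking is unchanged in 324, reversed in none and lost, as too close, in 13; that count includes this pair.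

If the pair is a new one of this class, estimate the difference in the conductor-like model of toluene by the one in the gas phase; eight times out of ten the two lie within 0.7 kcal/mol; in 324 of the 337 ranked pairs the lower member stays the same; the 0.3 kcal/mol of a difference compares with 1.1 kcal/mol for a reaction energy on its own: at least double; what is measured is the change of medium, not the error of the continuum model.

This pair's own difference changes by 1.0 kcal/mol between the two settings, outside the rule's 0.7 kcal/mol; the trifluoromethyl member stays the lower member, in the gas phase and in the conductor-like model of toluene.

How often such an estimate holds was counted on some computed cases of the class; for further cases it may hold less often.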